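I start with the drawing, nothing else: `CCC[C:6](=[C:7]=[O:5])[C:8](C)=[O:4].[CH:10]#[CH:1]>>CCC[c:6]1[c:7](=[O:5])[cH:1][cH:10][o:4][c:8]1C`. C6 carries the propyl group. C6 is bonded to C7 and to C8. C7 is the ketene carbon and bears O5. C8 bears a methyl group and the ketone oxygen O4. The partner is acetylene, with C1 and C10 at its two ends. I mark the new bonds now: O4-C10 forms, and C7-C1 forms. So a ring closes through O4, C8, C6, C7, C1 and C10. The product `CCCc1c(C)occc1=O` holds a ring of six atoms.

Now the one change. The second member starts from `C[C:8](=[O:4])[C:6](=[C:7]=[O:5])c1ccncc1` and ends at `C[c:8]1[o:4][cH:10][cH:1][c:7](=[O:5])[c:6]1-c1ccncc1`. Acetylene stays. C6 now carries the 4-pyridyl group in place of the propyl group. I fix the position: C6 forms neither new bond, and it stands next to C7, which does form one. It also stands next to C8.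

What would one expect from that alone? The forecaster reasoned that C7 would be the electrophilic end. It thought that the reaction would depend mainly on how low the acceptor orbital sat and how electrophilic C7 was. The forecaster expected the propyl group to push a little density into the system and blunt C7. The forecaster expected the 4-pyridyl group to pull density out and make C7 more eager for the incoming carbon. It thought that the ring would also conjugate with the ketene in the reactant. It expected the ring to twist in the transition state and pay part of the benefit back. The forecaster concluded that the 4-pyridyl member would have the lower barrier. The forecaster guessed a size for the gap as well.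

Energies are given in electronic energy at ωB97M-V/def2-TZVP//B3LYP-D3(BJ)/def2-SVP in the gas phase, unless something else is named, and a barrier is counted from the separated molecules. On the order of the two members, the blind forecast that the 4-pyridyl member would have the lower barrier holds: the barrier in electronic energy above the separated molecules at ωB97M-V/def2-TZVP//B3LYP-D3(BJ)/def2-SVP in the gas phase for the propyl member, 25.0 kcal/mol, is higher than that for the 4-pyridyl member, 23.1 kcal/mol. The blind forecast of 1.5 kcal/mol for the gap by which the 4-pyridyl member would lie below the other, both barriers taken in electronic energy above the separated molecules at ωB97M-V/def2-TZVP//B3LYP-D3(BJ)/def2-SVP in the gas phase, came out 0.4 kcal/mol too small, which counts as a hit. Side by side, the barrier in electronic energy above the separated molecules at ωB97M-V/def2-TZVP//B3LYP-D3(BJ)/def2-SVP in the gas phase of the 4-pyridyl member lies 1.9 kcal/mol below that of the propyl member.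

Now I go to the saddle points. The change stands on C6. I take C7-C1 next, the bond at the neighbouring atom, then O4-C10. I add the charges on the four atoms that gain a bond. The bond orders are of Wiberg's kind, in the IAO basis and the charges are IAO charges, at B3LYP-D3(BJ)/def2-SVP. The two members are about the same in the O4-C10 distance, the C7-C1 distance, the charge on O4, the charge on C7, the charge on C10 and the charge on C1, all at the transition state.

I move along the path. For the place of the saddle point, the transition state is early in both members. Then I go to the end of the step. For the two products, the reaction energy in electronic energy between the separate, relaxed molecules of the two sides at ωB97M-V/def2-TZVP//B3LYP-D3(BJ)/def2-SVP in the gas phase for the propyl member, -59.0 kcal/mol, and that for the 4-pyridyl member, -59.5 kcal/mol, are about the same. I close with the two barriers once again: the barrier in electronic energy above the separated molecules at B3LYP-D3(BJ)/def2-SVP in the gas phase for the propyl member, 18.2 kcal/mol, is higher than that for the 4-pyridyl member, 17.0 kcal/mol.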